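`C[C:4]1(C)[C:8](=O)[O:3][C@@H:7]1C=O`

The bonds that change are C4-C8, C7-O3, C4-C7 and O3-C8, and all four sit in the ring of this reaction: `C[C:4]1(C)[C:8](=O)[O:3][C@@H:7]1C=O>>C[C:4](C)=[CH:7]C=O.O=[C:8]=[O:3]`. The step drawn here, read from left to right, is a loss of carbon dioxide from a beta-lactone ([2+2] cycloreversion to an alkene).

The reactant is one molecule with a four-membered ring, whose atoms run C4, C8, O3, C7 and back to C4. C8 is the carbonyl carbon of the ring ester: it carries a double-bonded oxygen outside the ring and has single bonds to O3 and C4. O3 is the ring oxygen and links C8 to C7. C4 is a quaternary carbon with two methyl groups and no hydrogen. C7 bears one hydrogen and a formyl group, and it is the only stereocentre drawn in the molecule. The formyl group, the two methyl groups and the outer oxygen on C8 are untouched on both sides of the arrow.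

Two single bonds of the ring break: C4-C8 and C7-O3. These two bonds share no atom, so the ring comes apart into two fragments, one holding C4 and C7, the other holding C8 and O3. C4-C7 rises to a double bond, and O3-C8 rises to a double bond.

New in the products are an alkene between C4 and C7 in `C[C:4](C)=[CH:7]C=O`, with the formyl group on C7 next to that double bond, and a separate molecule of carbon dioxide, `O=[C:8]=[O:3]`, in which C8 bears two double-bonded oxygens, one of them O3. C7 is no longer a stereocentre.

On geometries from B3LYP-D3(BJ)/def2-SVP throughout: electronic energies in the gas phase, with barriers from the reactant at its lowest located minimum. 40.5 kcal/mol at B3LYP-D3(BJ)/def2-SVP, 47.2 kcal/mol at ωB97M-V/def2-TZVP: this step's barrier moves by +6.7 kcal/mol between the two. Over 166 steps of the class, computed alike, that change has a median of +6.4 kcal/mol; its middle eight tenths run from +4.3 kcal/mol to +8.0 kcal/mol: this step lies inside that span. Add the class's median to a barrier at B3LYP-D3(BJ)/def2-SVP: in eight of ten or more of these steps the sum lay within 2.1 kcal/mol of the barrier at ωB97M-V/def2-TZVP; on a next step of the class allow for as much. Held against this step: the sum, 46.9 kcal/mol, lies 0.3 kcal/mol from the barrier at ωB97M-V/def2-TZVP, 47.2 kcal/mol: inside the allowance.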